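Take the bonds that have to be made and broken in this reaction, and call them by their atom labels as you read it: `COC[C:2]1=[CH:5][C@@H:6]2O[C@H:8]1[CH:9]=[CH:1]2>>COC[c:2]1[cH:5][cH:6]o[cH:8]1.[CH:1]#[CH:9]`. As drawn, from left to right, this step is a retro-Diels-Alder loss of an alkyne from a 7-oxanorbornadiene to a furan.

What do you have on the left? A bicycle of six carbons and one oxygen. Its two bridgehead carbons are C6 and C8, each with one hydrogen, each drawn with a defined configuration, and the ring oxygen spans them. Two carbon bridges link the same two atoms. One runs from C6 through C5 and C2 to C8, and it holds the double bond C5-C2. The other runs from C6 through C1 and C9 to C8, and it holds the double bond C9-C1.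

Where is the substituent? On C2, which carries a methylene group bearing a methoxy group, and which has no hydrogen of its own. C5, C1 and C9 carry one hydrogen each. The bonds of the side chain stay as drawn.

Which bonds break? Two of them: C6-C1 and C8-C9, the single bonds that tie the bridge without a substituent to the bridgeheads. What about new bonds? No pair of atoms that stood apart on the left is joined on the right. Every other change is a change of order between atoms already bonded. C6-C5 rises to a double bond, and C2-C8 rises to a double bond. C5-C2 drops to a single bond. C9-C1 rises to a triple bond.

What is new on the right? A five-membered ring of four carbons and the oxygen, the furan, with the side chain on C2 and one hydrogen on each of C5, C6 and C8. Beside it stands acetylene, a separate molecule made of C1 and C9 with one hydrogen each.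

In this class one molecule passes through the saddle point; level, geometries and harmonic frequencies: B3LYP-D3(BJ)/def2-SVP; an ideal gas, 298.15 K, 1 atm; barriers count from the reactant at its lowest located minimum. Added here are the changes in zero-point energy and thermal enthalpy and the entropy term, which is minus the temperature times the change in entropy. This reaction's barrier: 37.1 kcal/mol in electronic energy, 33.2 kcal/mol in free energy; the correction is -3.9 kcal/mol. One molecule keeps its translation and nearly all its rotation: the entropy term alone comes to -1.3 kcal/mol. Four in five of 196 counted reactions of the class show a correction from -4.4 kcal/mol to -3.0 kcal/mol, median -3.8 kcal/mol; here it lies inside that range. Among these reactions a correction of -3.8 kcal/mol brought the electronic barrier to the one in free energy, within a margin of 0.8 kcal/mol, in at least four cases in five. For this reaction the median correction gives 33.3 kcal/mol, the computed barrier 33.2 kcal/mol: a gap of 0.1 kcal/mol, inside the margin.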